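Look at the step on the board with me: `CC/[CH:5]=[N+:1](/C)[CH2-:8].C[C:3](C(F)(F)F)=[CH2:2]>>CC[C@@H:5]1[N:1](C)[CH2:8][CH2:2][C@:3]1(C)C(F)(F)F`. The forecaster thought that a dipole with no stabilizing acceptor on either end would be very reactive and high-lying. The step drawn here, read from left to right, is a 1,3-dipolar cycloaddition of an azomethine ylide to an alkene. Partner A is `[CH2-:8]/[N+:1](C)=[CH:5]\CC`, which bears N1, C5 and C8, and partner B is `[CH2:2]=[C:3](C)C(F)(F)F`, which bears C2 and C3.

Read the drawing with me before going any further. In partner A, N1 stands between C5 and C8. N1 carries the formal positive charge and C8 the formal negative one, while C5 and N1 share a double bond as drawn. C5 also carries the ethyl group, and N1 carries a methyl group. In partner B, C3 and C2 share the double bond. C3 carries a methyl group and the trifluoromethyl group, and C2 is a bare methylene end, as C8 is. Two bonds form, C5-C3 and C8-C2, and a five-membered ring closes through N1. C5-N1 and C3-C2 each drop to a single bond, and C3 ends up with four carbon neighbours.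

What should all this cost? The forecaster reasoned that the trifluoromethyl group on C3 would pull electron density out of partner B and lower its empty orbital. It concluded that the two partners should make a strong orbital match, and that this should keep the barrier down. The forecaster argued that joining the substituted carbons C5 and C3 should push the barrier up somewhat because C3 would become quaternary.

And the two new bonds? The forecaster expected them to be clearly unequal. C8-C2 should be the shorter of the two because it would join two bare ends, and that contact should be open and matched in charge. The forecaster judged C2 to be the carbon where partner B would accept electrons. C5-C3 would lag because it would pair two substituted carbons.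

What of the look of the saddle point as a whole? The forecaster reasoned that a very reactive dipole and an exothermic step would put the transition state early. Both new bonds should still be long at that point.

Now put the forecast aside and open the calculation. Take the finished ring as your yardstick, the place where these bonds arrive. The calculation places C8-C2 at 1.53 Å at the product end of the path, next to C5-C3 at 1.59 Å. Now move back to the saddle point, where the optimised structure has C8-C2 at 2.41 Å at the transition state. The forecast of 2.15 Å for C8-C2 was 0.26 Å too short. The other new bond stands as C5-C3 at 2.64 Å. The forecast of 2.50 Å for C5-C3 was 0.14 Å too short, which counts as a hit.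

Lengths are one measure and bond orders another: the bond orders are of Wiberg's kind, in the IAO basis and the charges are IAO charges, at B3LYP-D3(BJ)/def2-SVP. Those orders give C8-C2 with a bond order of 0.29 at the transition state and C5-C3 with a bond order of 0.20. How far is that along the way for each bond? C8-C2 stands at 25% of its change in bond order, and C5-C3 stands at 18% of its change in bond order. On average the two forming bonds stand at 22% of their change in bond order. On the look of the saddle point, the blind forecast that the transition state would be early holds: the saddle point is early.

The bonds already in place belong to the same structure, which has C5-N1 with a bond order of 1.35 at the transition state, C3-C2 with a bond order of 1.61 and C8-N1 with a bond order of 1.30. Along the path the bonds change in one stage.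

What passes between the partners on the way there? Partner A has given up 0.20 e of charge at the transition state, and partner B has taken up 0.20 e of charge at the transition state. For the orbitals, you can set the HOMO of partner A at -4.1 eV at B3LYP-D3(BJ)/def2-SVP beside the LUMO of partner B at -0.6 eV at B3LYP-D3(BJ)/def2-SVP. The gap from the HOMO of partner B to the LUMO of partner A at B3LYP-D3(BJ)/def2-SVP, 7.9 eV, is larger than the gap from the HOMO of partner A to the LUMO of partner B at B3LYP-D3(BJ)/def2-SVP, 3.5 eV.

Now to the energies. The setting, unless another is named: electronic energy, ωB97X-D/def2-TZVP//B3LYP-D3(BJ)/def2-SVP, the gas phase, with a barrier measured from the complex of the two partners. What does it cost to bend each partner into its saddle-point shape? The electronic distortion energy of partner A at B3LYP-D3(BJ)/def2-SVP in the gas phase, 7.3 kcal/mol, and that of partner B, 7.1 kcal/mol, are about the same. Against that cost stands an electronic interaction energy of -19.0 kcal/mol between the two distorted partners at the transition state at B3LYP-D3(BJ)/def2-SVP in the gas phase. Over the whole step you have a reaction energy of -60.8 kcal/mol between the minima at the two ends of the path, in electronic energy at ωB97X-D/def2-TZVP//B3LYP-D3(BJ)/def2-SVP in the gas phase.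

And how high is the barrier? Keeping the structures of the saddle point and of the minima on both sides as B3LYP-D3(BJ)/def2-SVP gave them, the barrier in electronic energy above the complex of the two partners in the gas phase is 2.7 kcal/mol at B3LYP-D3(BJ)/def2-SVP, 2.3 kcal/mol at M06-2X/6-31G(d), 1.6 kcal/mol at PBE0-D3(BJ)/def2-SVP, 3.8 kcal/mol at ωB97X-D/def2-SVP and 6.0 kcal/mol at ωB97X-D/def2-TZVP. The blind forecast of 10.5 kcal/mol for the barrier in electronic energy above the complex of the two partners at ωB97X-D/def2-TZVP//B3LYP-D3(BJ)/def2-SVP in the gas phase was 4.5 kcal/mol too high.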